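Through a chair and through a boat transition state, how high is the barrier for turning `C=C(Br)COC(=C)OC` into `C=C(Br)CCC(=O)OC`, and in what do the two saddle points differ?

The answer starts with the drawn structures. The labelled reaction is `CO[C:4]([O:8][CH2:6][C:1](Br)=[CH2:3])=[CH2:7]>>CO[C:4](=[O:8])[CH2:7][CH2:3][C:1](Br)=[CH2:6]`. In the reactant, the methylene end C7 is double-bonded to C4. C4 carries a methoxy group and the oxygen O8. O8 is joined to the methylene carbon C6, and C6 to C1. C1 carries the bromine and a double bond to the methylene end C3. The six atoms C7, C4, O8, C6, C1 and C3 thus lie in an open row with a double bond at each end of it. Neither drawn molecule has a ring, and neither carries a formal charge.

Comparing the two sides gives the bond changes. One bond forms: C7-C3 is the new bond. One bond breaks: O8-C6 is lost. Four further bonds change order. C4-O8 rises to a double bond, and C6-C1 rises to a double bond. C7-C4 drops to a single bond, and C1-C3 drops to a single bond. In the product, O8 is a carbonyl oxygen bound to C4 alone, where it once bridged two carbons. C6 began as a methylene carbon on oxygen and ends as a methylene end of a double bond. C3 began as such an end and ends as a methylene carbon in the chain, next to C7. The bromine stays on C1 and the methoxy group stays on C4, and their bonds stand outside the change.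

Both paths make and break exactly these bonds, from the one reactant to the one product. What separates them is a name. At the transition state the reacting atoms form a ring of six atoms, and this ring is a chair on one path and a boat on the other.

This leaves several questions open. What is the energy of the overall change on each path? How high does each saddle point stand? And at the saddle points, do chair and boat differ in how far C7-C3 and O8-C6 have come, or in the charges on the ring atoms?

Unless something else is named, an energy here is an electronic energy at ωB97M-V/def2-TZVP on geometries from B3LYP-D3(BJ)/def2-SVP in the gas phase, and a barrier is counted from the reactant at its lowest located minimum. The end points come next, and both paths share them. The reaction energy in electronic energy between the separate, relaxed molecules of the two sides at ωB97M-V/def2-TZVP//B3LYP-D3(BJ)/def2-SVP in the gas phase on the boat path, -37.4 kcal/mol, and that on the chair path, -37.4 kcal/mol, are about the same.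

Now the saddle points. On the chair path, the six atoms from C7 round to C3 close into the chair-shaped ring. On the boat path, the same six atoms close into the boat-shaped ring. Both saddle points are reached from the one reactant, and their heights can be set side by side. In the calculation, from the boat path to the chair path the barrier in electronic energy above the reactant at its lowest located minimum at ωB97M-V/def2-TZVP//B3LYP-D3(BJ)/def2-SVP in the gas phase goes down by 3.4 kcal/mol, from 28.4 kcal/mol to 25.0 kcal/mol. With these two barriers in hand, the chair path is favoured over the boat path, of the paths computed.

What, then, differs between the two transition states? The bond changes and charges come next, and bond orders are Wiberg bond orders in the IAO basis and charges are IAO charges, at B3LYP-D3(BJ)/def2-SVP. As for the position along the path, the transition state is early in both paths. Set side by side in the optimised structures, the two paths are about the same in the share of its change in bond order that C7-C3 has made, the share of its change in bond order that O8-C6 has made, the charge on O8, the charge on C6 and the charge on C3, all at the transition state.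

One atom remains to look at: C7, the methylene end that takes up the new bond to C3. Here the charge on C7 at the boat transition state, -0.38 e, is more negative than that at the chair transition state, -0.35 e.

The two saddle points also have barriers at the level used for their geometries, and the reader can place these beside the gap above. There, the barrier in electronic energy above the reactant at its lowest located minimum at B3LYP-D3(BJ)/def2-SVP in the gas phase on the chair path, 21.1 kcal/mol, is lower than that on the boat path, 23.1 kcal/mol.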